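In `Fc1c(F)c(F)c(-c2ccc[n:5]c2)c(F)c1F.[CH2:4]1[O:2][O:1]1>>Fc1c(F)c(F)c(-c2ccc[n+:5]([O-:2])c2)c(F)c1F.[CH2:4]=[O:1]`, the nitrogen N5 stands in a pyridine ring between two carbons that each bear one hydrogen, and it carries no substituent of its own. One of these two carbons is bonded to the ring carbon that holds a pentafluorophenyl group, a benzene ring with five fluorines on it. In the other reactant, C4 bears two hydrogens and is bonded to both O1 and O2, and these two oxygens are bonded to each other.

As drawn, from left to right, this step is an oxidation of a pyridine at nitrogen to its N-oxide by a dioxirane.

Which molecules stand on each side? On the left are the substituted pyridine and the dioxirane, a three-membered ring of one carbon and two oxygens. On the right are the N-oxide of that pyridine and formaldehyde.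

Which bonds are new, and which are gone? One new bond appears on the product side: N5-O2 forms. Two bonds of the dioxirane are lost: O2-O1 breaks, and O2-C4 breaks. O2 passes from the dioxirane to N5, and the three-membered ring is gone. O1-C4 rises to a double bond.

Where do the atoms of the dioxirane belong on the right? O2 belongs to the N-oxide, while C4 and O1 make up formaldehyde.

What do the reacting atoms carry in the products? N5 now has three neighbours, its two ring carbons and O2, and it bears a formal positive charge. O2 is bonded to N5 alone and bears a formal negative charge. The reactants, as drawn, have no formal charge on any atom.

By reaction energy is meant the difference between the separate, relaxed molecules of the two sides; the two levels differ in how the energy is computed, not in the structures: the geometries are those of B3LYP-D3(BJ)/def2-SVP; the energies are electronic, in the gas phase. The reaction energy of this step is -33.3 kcal/mol at B3LYP-D3(BJ)/def2-SVP, -26.3 kcal/mol at ωB97M-V/def2-TZVP: the reaction energy shifts by +7.0 kcal/mol. For this class (36 counted steps), the shift has a median of +6.8 kcal/mol, eight of ten from +6.2 kcal/mol to +7.7 kcal/mol; this step, one of those counted, lies inside that span. With a further step of this class in hand, add 6.8 kcal/mol to its reaction energy at B3LYP-D3(BJ)/def2-SVP to estimate the one at ωB97M-V/def2-TZVP; 0.9 kcal/mol is the margin, as far as that span reaches from the median; such a margin covers the move from one level to the other and says nothing of the error left at the second. For this step the rule yields -33.3 kcal/mol plus 6.8 kcal/mol, that is -26.5 kcal/mol, against -26.3 kcal/mol at ωB97M-V/def2-TZVP, 0.2 kcal/mol away, inside the margin; if the 6.8 kcal/mol is left out, the gap comes to 7.0 kcal/mol.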